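What can be trusted before any number arrives? Only the drawing. Begin there: `C[C:10]([CH3:6])=[CH:1][C-:3](C)[N+:9]#[C:7]c1cccc(C#N)c1>>C[C:10](=[CH2:6])/[CH:1]=[C:3](C)\[N:9]=[CH:7]\c1cccc(C#N)c1`. C7 carries a benzene ring with a cyano group in the meta position, and it is bonded to N9, the atom with the positive charge. C3 carries a methyl group and the negative charge, and it is joined to N9 and to C1. C1 bears one hydrogen and is double-bonded to C10. C10 carries two methyl groups, and one of them is C6, with H6 on it. The step drawn here, read from left to right, is a [1,6] shift of hydrogen from a methyl group, cis to the dipole on the far carbon of the vinyl group, to the nitrile carbon of a C-vinyl nitrile ylide, giving a 2-azatriene.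

What has to change? H6-C6 breaks and H6-C7 forms. C10-C1 drops to a single bond and C7-N9 drops from a triple to a double bond, while C6-C10 and C1-C3 each rise to a double bond. Two questions stay open. How high is the saddle point between these structures? And how much does that number depend on the level that delivers it?

The saddle point and the minima on both sides were optimised at B3LYP-D3(BJ)/def2-SVP, and every other level here is a single point on those structures. Here the level is B3LYP-D3(BJ)/def2-SVP in the gas phase, energies are told in electronic energy and a barrier is measured from the reactant at its lowest located minimum, save where something else is named. Start with the level of the geometry: the saddle point carries a barrier that comes to 10.6 kcal/mol above the reactant at its lowest located minimum, in electronic energy at B3LYP-D3(BJ)/def2-SVP in the gas phase. Can one number be taken on trust? A sceptic asks for a second basis set. Keeping the functional and changing the basis set brings a barrier that comes to 11.1 kcal/mol above the reactant at its lowest located minimum, in electronic energy at B3LYP-D3(BJ)/6-31G(d)//B3LYP-D3(BJ)/def2-SVP in the gas phase. What of another functional? Two remain, each with its own basis set. The first of them brings a barrier that comes to 15.3 kcal/mol above the reactant at its lowest located minimum, in electronic energy at M06-2X/def2-TZVP//B3LYP-D3(BJ)/def2-SVP in the gas phase. The second brings a barrier that comes to 13.8 kcal/mol above the reactant at its lowest located minimum, in electronic energy at ωB97X-D/def2-TZVP//B3LYP-D3(BJ)/def2-SVP in the gas phase.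

The product deserves the same questioning. Where does it lie against the reactant? The level of the geometry yields a reaction energy of -25.2 kcal/mol between the reactant and the product, each at its lowest located minimum, in electronic energy at B3LYP-D3(BJ)/def2-SVP in the gas phase. The second basis set yields a reaction energy of -26.1 kcal/mol between the reactant and the product, each at its lowest located minimum, in electronic energy at B3LYP-D3(BJ)/6-31G(d)//B3LYP-D3(BJ)/def2-SVP in the gas phase. Next comes a reaction energy of -26.8 kcal/mol between the reactant and the product, each at its lowest located minimum, in electronic energy at M06-2X/def2-TZVP//B3LYP-D3(BJ)/def2-SVP in the gas phase. The last level brings a reaction energy of -25.2 kcal/mol between the reactant and the product, each at its lowest located minimum, in electronic energy at ωB97X-D/def2-TZVP//B3LYP-D3(BJ)/def2-SVP in the gas phase.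

Back to the barrier, and to the question that remains: how far does each of the other levels stand from the level of the geometry? The basis set comes up for inspection to begin with. In electronic energy in the gas phase, the change from B3LYP-D3(BJ)/def2-SVP to B3LYP-D3(BJ)/6-31G(d)//B3LYP-D3(BJ)/def2-SVP moves the barrier, counted from the reactant at its lowest located minimum, by 0.5 kcal/mol: the two values count as about the same. Now the third level. In electronic energy in the gas phase, the change from B3LYP-D3(BJ)/def2-SVP to M06-2X/def2-TZVP//B3LYP-D3(BJ)/def2-SVP raises the barrier, counted from the reactant at its lowest located minimum, by 4.7 kcal/mol. That leaves the fourth. In electronic energy in the gas phase, the change from B3LYP-D3(BJ)/def2-SVP to ωB97X-D/def2-TZVP//B3LYP-D3(BJ)/def2-SVP raises the barrier, counted from the reactant at its lowest located minimum, by 3.2 kcal/mol.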